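Start with what the forecaster had in front of it: the structures and the bonds that change. What it did not have was any number from the calculation. You get the same view now: `c1ccc(cc1)[C@@H]([C@@H](O)C[N:2](C)CC)n1ccc2ccccc12.CNC(=O)[CH2:4][Cl:8]>>CC[N@@+:2](C)(C[C@H](O)[C@H](c1ccccc1)n1ccc2ccccc21)[CH2:4]C(=O)NC.[Cl-:8]`.

The step is a substitution of halide by a tertiary amine.

What can you read off the drawing? N2, the amine nitrogen of the substrate, bears an ethyl group, a methyl group and the chain with the hydroxyl group. C4 is the methylene carbon of the chloroacetamide, and it sits between the amide carbonyl and Cl8. N2-C4 forms and C4-Cl8 breaks. In the product, N2 bears a formal positive charge and Cl8 is a chloride ion.

How high should the barrier be? The forecaster reasoned that a neutral pair turning into an ion pair would have only the molecule itself to stabilise the growing charge. It expected the amide carbonyl next to C4 to help. It thought the amide hydrogen and the hydroxyl group could both lean toward the departing chloride. It also expected some cost from the three groups on N2. The forecaster assumed that contacts involving the ring systems would be partly given up at the transition state. On balance it expected a barrier below that of small amines with methyl chloride. And the lengths? The forecaster reasoned that the contacts to chloride would let Cl8 leave somewhat early relative to the approach of N2. It expected C4-Cl8 to be clearly stretched and N2-C4 to be noticeably longer than in the product.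

Now you can put all of that beside the calculation.

Behind both energies and geometries stands OrbMol v2, a neural network potential. Barriers count from the two partners' complex, as gas-phase electronic energy, unless noted.

So how high is the climb? The calculation yields a barrier that comes to 33.9 kcal/mol. The blind guess of 21.0 kcal/mol for the barrier was 12.9 kcal/mol too low. The path began from a single starting conformer.

What does the transition state look like? Charges and Wiberg bond orders are those of GFN2-xTB. Around C4, the computed structure shows N2-C4-Cl8 at 172° in the transition structure.

Take the breaking bond next. The reactant side shows a C4-Cl8 distance of 1.79 Å at the reactant end of the path. The saddle point carries a bond order of 0.48 for C4-Cl8 in the transition structure and a C4-Cl8 distance of 2.33 Å in the transition state. The forecast of 2.35 Å for C4-Cl8 came out 0.02 Å too long.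

And the forming bond? The product side shows N2-C4 of length 1.52 Å at the product end. The saddle point carries a bond order of 0.38 for N2-C4 at the transition state and an N2-C4 distance of 2.02 Å in the transition state. The guess of 2.05 Å for N2-C4 came out 0.03 Å too long. The potential mimics ωB97M-V with def2-TZVPD.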